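`CC[C:7](c1ccc2c(c1)oc(=O)n2CCN1CCCCC1)=[O:3].[IrH+:1]<-1<-2<-3<-4<-5(<-[c]6([c]1([c]2([c-]4([c]63C)C)C)C)C)[N:4](CC[NH2:5]5)S(C)(=O)=O`

My organic partner is a ketone, and neither C7 nor O3 has a bond to the metal. C7 holds O3, an ethyl group and a benzoxazolone unit, and the ring nitrogen of that unit carries an ethyl chain ending in a piperidine ring. Here is the step.

`CC[C:7](c1ccc2c(c1)oc(=O)n2CCN1CCCCC1)=[O:3].[IrH+:1]<-1<-2<-3<-4<-5(<-[c]6([c]1([c]2([c-]4([c]63C)C)C)C)C)[N:4](CC[NH2:5]5)S(C)(=O)=O>>CC[C@@H:7](c1ccc2c(c1)oc(=O)n2CCN1CCCCC1)[OH:3].[Ir+:1]<-1<-2<-3<-45(<-[c]6([c]4(C)[c]1(C)[c]2(C)[c-]63C)C)[NH:5]CC[N:4]5S(=O)(=O)C`

The step is a transfer of two hydrogens, one from iridium and one from nitrogen, to a carbonyl group. In the drawing C7-H1 and O3-H5 form, and Ir1-H1 and N5-H5 break. Both energies and geometries were computed with the neural network potential OrbMol v2. What sits on the metal? In the starting complex Ir1 carries pentamethylcyclopentadienyl and a mesylated ethylenediamine. N4 and N5 are each bonded to Ir1, and an ethylene bridge joins them into a chelate ring. Ir1 also holds H1, and N5 holds H5. Arrows mark ligand atoms that lend electrons to the metal, and arrows from neighbouring carbons stand for one side-on hold. The whole is neutral, as the charges drawn on the metal and on its ring cancel. I read the end of the drawing too. It holds a secondary alcohol and an amido complex of iridium. At the start and at the end the two molecules lie together as a single complex. In the arrangement computed, the aromatic ring on C7 faces the ring ligand of Ir1.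

The forecaster saw the drawing, the kind of step, the method and a note on the starting form, and no number. The forecaster took the step as concerted and outer-sphere, with the hydride and the proton crossing together and the ketone held off the metal throughout. It counted from a hydrogen-bonded encounter pair, and it saw no charge separation to pay for, as the proton followed the hydride closely. It judged that the electron-rich ring ligand made the hydride a strong donor, while the mesyl group on N4 drew density away, made H5 more acidic and left the metal less rich, and it held that both favoured the bifunctional path. It gave credit to an edge-to-face contact between the aromatic ring and the ring ligand at the saddle point, and it set against this the fused oxygen ring feeding the carbonyl and the crowding from the ethyl group. It reckoned the barrier modest on that balance. For the end it weighed lost aryl-carbonyl conjugation and an unsaturated amido complex against nitrogen donation to iridium, with the alcohol still hydrogen-bonded to the amido nitrogen, and it called the step slightly uphill. That made the saddle point somewhat late, with the new carbon-hydrogen link well formed but still long and the hydride only a little stretched from the metal, as it stayed partly attached.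

Now the calculation. How far does H1 travel from the metal? Before the step Ir1-H1 is 1.61 Å, at the saddle point 1.90 Å. For Ir1-H1 at the saddle the forecast was 1.73 Å, 0.17 Å too short. I follow it onto carbon. C7-H1 is 1.23 Å in the transition structure and 1.10 Å after the step. For C7-H1 at the saddle point the forecast stood at 1.55 Å, 0.32 Å too long. Where does H5 go? N5-H5 runs from 1.02 Å before the step to 1.16 Å in the transition state. The angle N5-H5-O3 measures 167° at the saddle point. After the step O3-H5 comes to 0.98 Å. The saddle-point length of O3-H5 is left out, as the method fixes it less well. At the transition state the hydride lies nearer to carbon than to the metal but still bridges both, and the proton is on the move. I turn to the frame. O3-C7 goes from 1.22 Å before the step to 1.33 Å at the saddle and to 1.41 Å after the step. At the saddle point Ir1-N5 measures 2.09 Å; it is 2.15 Å before the step and 1.99 Å after the step. At the transition state Ir1-N4 comes to 2.08 Å; it is 2.12 Å before the step and 2.01 Å after the step.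

Energies come last. OrbMol v2 approximates ωB97M-V/def2-TZVPD, and a small network taught at that level on like steps corrected its electronic energies. Electronic energies contain no zero-point energy, and a hydrogen moves in this step. The scale is gas-phase electronic energy, from the starting form. I find a climb of 21.2 kcal/mol to the saddle point. One conformer and arrangement of the partners was followed, and a lower one is not ruled out. The step ends 4.9 kcal/mol above its start. The guess of 9.0 kcal/mol for the barrier lay 12.2 kcal/mol too low. The forecast of 3.0 kcal/mol for the end minus the start was 1.9 kcal/mol too low.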